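Which groups sit at the reacting atoms of `C[N:3]=[C:4]=Nc1ccccn1.C[C:7](=[O:1])[OH:6]>>C[NH:3]/[C:4](=N/c1ccccn1)[O:1][C:7](C)=[O:6]`? N3 carries a methyl group and is double-bonded to C4. C4 bears only its two nitrogens, and the nitrogen on its other side carries a pyridine ring, joined through the ring carbon next to the ring nitrogen. In the acid, C7 carries a methyl group, the carbonyl oxygen O1 and the hydroxyl oxygen O6, and H6 sits on O6.

The step drawn here, read from left to right, is an addition of a carboxylic acid to a carbodiimide over a ring of six, giving the O-acylisourea.

Which bonds change, and between which atoms? The carbonyl oxygen O1 binds the central carbon of the carbodiimide: C4-O1 forms. The acid's hydrogen passes to the methyl-bearing nitrogen: O6-H6 breaks and N3-H6 forms. N3-C4 drops to a single bond, O1-C7 drops to a single bond, and C7-O6 rises to a double bond.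

What does the product hold that is new? C4 now bears the acetyl group through O1, and N3 now bears the former H6 beside its methyl group.

On geometries from B3LYP-D3(BJ)/def2-SVP throughout: electronic energies in the gas phase, with barriers from the separated molecules. From B3LYP-D3(BJ)/def2-SVP to B3LYP-D3(BJ)/def2-TZVP this step's barrier goes from 4.4 kcal/mol to 9.8 kcal/mol: by +5.4 kcal/mol. The moves of 53 steps computed alike in its class have the median +5.5 kcal/mol; between +5.0 kcal/mol and +6.2 kcal/mol fall eight of ten moves: this step lies inside that span. The barrier at B3LYP-D3(BJ)/def2-TZVP of a next step computed alike is estimated by its barrier at B3LYP-D3(BJ)/def2-SVP with the class's median added, give or take 0.7 kcal/mol: in eight of ten cases or more a counted step stayed within the allowance. This step's own barriers, 4.4 kcal/mol at B3LYP-D3(BJ)/def2-SVP and 9.8 kcal/mol at B3LYP-D3(BJ)/def2-TZVP, differ by 5.4 kcal/mol; the sum with the median is 9.9 kcal/mol, 0.1 kcal/mol the distance left: within the allowance. The 53 steps counted do not include this step.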